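`C[C:6](=O)[C@:3]1(C)[CH:2]=[CH:5][C:4](c2ccc(F)cc2)=[CH:8]1`

Two bonds carry this case: C6-C2 has to be made and C6-C3 has to be broken, and you can read both off the reaction as drawn: `C[C:6](=O)[C@:3]1(C)[CH:2]=[CH:5][C:4](c2ccc(F)cc2)=[CH:8]1>>C[C:6](=O)[C@H:2]1[C:3](C)=[CH:8][C:4](c2ccc(F)cc2)=[CH:5]1`. What are you looking at? On the left stands a five-membered carbon ring with two double bonds, one between C2 and C5, the other between C4 and C8. C3 is the saturated ring atom, and it has four carbon neighbours: C2, C8, the methyl carbon and C6, the carbonyl carbon of the acetyl group. C4 carries the fluorophenyl group, and C2, C5 and C8 each carry one hydrogen.

Now turn to the right-hand side. Where has the acetyl group gone? It stands on C2, the ring neighbour of C3, so C6 has crossed from one ring atom to the next. The methyl group has stayed on C3. What does that do to the ring? C3 is left with three neighbours, and C3-C8 rises to a double bond. C2 has kept its hydrogen and taken on C6, which gives it four neighbours, and C2-C5 drops to a single bond. At the far end of the ring, C4-C8 drops to a single bond and C5-C4 rises to a double bond. Count the ring again: five carbons and two double bonds, now between C3 and C8 and between C4 and C5. The fluorophenyl group stays on C4, and none of its bonds changes. C3 is the stereocentre on the left, C2 the stereocentre on the right. The two sides are isomers: one bond forms, one breaks and four others change their order, all in the same step. How high is the barrier to this acetyl shift?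

Energies are electronic, at B3LYP-D3(BJ)/def2-SVP; the barrier is counted from the minimum at the reactant end of the path; each number in a solvent rests on single points at the gas-phase geometries and is set against the gas phase; 0.5 kcal/mol or less counts as about the same. For this step the calculation gives a barrier of 18.9 kcal/mol in the gas phase. With the conductor-like model, acetonitrile raises the barrier by 0.9 kcal/mol; toluene raises it by 0.5 kcal/mol: the second counts as about the same as in the gas phase. With SMD, acetonitrile raises the barrier by 0.8 kcal/mol; toluene raises it by 0.4 kcal/mol: the second counts as about the same as in the gas phase. For each solvent the two continuum models, the conductor-like one and SMD, give barriers within 0.5 kcal/mol of each other. The charges are IAO charges. As drawn, the labelled atoms are the carbonyl carbon C6 and the ring carbons C2, C3, C4, C5 and C8: at them C6-C2 forms, C6-C3 breaks, C3-C8 rises to a double bond, C5-C4 rises to a double bond, C2-C5 drops to a single bond and C4-C8 drops to a single bond. The labelled atoms bear about as much charge, whatever its sign, at the transition state as at the reactant end of the path. Of every 100 steps computed alike whose labelled atoms bear about as much charge, signs aside, at the transition state, acetonitrile in the conductor-like model lowers the barrier in 46, leaves it about the same in 36 and raises it in 18: this step is one of the 18 with the higher barrier; in SMD acetonitrile raises this step's barrier.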